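How far, and which way, is the reaction energy of this step corrected?

Start from the drawing: `C[C:5](C)=[C:2]=O.C[C:7]#[C:4]Br>>C[C:5]1(C)[C:2](=O)[C:4](Br)=[C:7]1C`. As drawn, from left to right, this step is a [2+2] cycloaddition of a ketene with an alkyne to a cyclobutenone.

Look at the reacting atoms of the two molecules on the left. The ketene `C[C:5](C)=[C:2]=O` has two methyl groups on C5, and its neighbour C2 bears the doubly bonded oxygen. The alkyne `C[C:7]#[C:4]Br` has a bromine on C4 and a methyl group on C7, the two ends of its triple bond. On the right stands one molecule, the cyclobutenone `C[C:7]1=[C:4](Br)[C:2](=O)[C:5]1(C)C`, with a ring of four carbon atoms. Two bonds form. C5-C7 is new and joins the two carbons that bear methyl groups; C2-C4 is new and joins the carbon that bears the oxygen to the carbon that bears the bromine. C5-C2, a double bond in the ketene, drops to a single bond. C4-C7, triple in the alkyne, stands as the double bond of the ring.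

The class is one in which two molecules become one; the two reaction energies told here are taken between the separate, relaxed molecules of the two sides, as the product side's energy less the reactant side's; the level is B3LYP-D3(BJ)/def2-SVP in the gas phase, for geometries and harmonic frequencies too. A correction of +3.3 kcal/mol leads from this step's reaction energy of -53.6 kcal/mol in electronic energy to -50.3 kcal/mol with zero-point energy. The correction is a change in zero-point energy, the energy that every vibration keeps even at absolute zero: two molecules end as one, so free motion has turned into further vibrations, and the product side holds more zero-point energy. Class aside, over 22,029 computed steps in which two molecules become one, none larger than 28 non-hydrogen atoms, the corrections centre on a median of +4.5 kcal/mol, with four in five between +3.4 kcal/mol and +5.6 kcal/mol; a step of an unknown class can go by this: add 4.5 kcal/mol to its electronic reaction energy, give or take 1.1 kcal/mol. That count is mostly of cycloadditions, though, and a whole class of any kind can lie outside its margin. +4.0 kcal/mol is the median correction of 76 counted steps of this one class; four in five of them lie from +3.5 kcal/mol to +5.2 kcal/mol; this step lies under that range. The class's rule gives a further step's reaction energy with zero-point energy as its electronic reaction energy plus 4.0 kcal/mol, give or take 1.2 kcal/mol, as far as that range reaches from the median; the two margins come from how far the corrections scatter; the error of the level itself is in neither. Worked on this step, the rule by the count of molecules gives -49.1 kcal/mol; computed: -50.3 kcal/mol; 1.2 kcal/mol apart, outside the count's margin of 1.1 kcal/mol. The class's rule on this step: -53.6 kcal/mol plus 4.0 kcal/mol gives -49.6 kcal/mol, 0.7 kcal/mol from the computed -50.3 kcal/mol, inside the class's margin of 1.2 kcal/mol; the nearer estimate is the class's; since the class's margin is the longer side of the class's range, a step beyond the end nearer the median can still lie inside that margin.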